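I look at the drawn structures before anything else. The hydrogen member is `C/[CH:6]=[CH:2]\[N:7]=[CH:1]\C`, the amino member is `C/[CH:6]=[C:2](N)\[N:7]=[CH:1]\C`. Both are chains of four reacting atoms: C6, C2, N7, C1. C6 and C1 are the chain's two terminal atoms, and each bears a methyl group and a hydrogen. C2 sits between C6 and N7. That is the atom where the two members differ: a hydrogen in one, an amino group in the other.

What must happen? C1-C6 forms, and a ring of four atoms is drawn in the product. C2-C6 drops to a single bond. C2-N7 rises to a double bond. C1-N7 drops to a single bond. I note where the varied group stands. C2 takes no part in the new bond. It is bonded to C6, which does, and it belongs to two of the bonds that change their order. For the amino member the whole step is `C/[CH:6]=[C:2](N)\[N:7]=[CH:1]\C>>C[CH:6]1[C:2](N)=[N:7][CH:1]1C`.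

Now the expectation from the structures alone. The forecaster reasoned that the amino lone pair would feed into the double bond at C2 and weaken it. It reasoned that shifting electrons toward C6 would then cost less. The forecaster argued that the amino group on the new carbon-nitrogen double bond would give an amidine unit, expected to be strongly stabilised. It thought the saddle point would inherit a good share of that benefit. The forecaster expected the amino member to have the lower barrier, with a moderate gap.

I need energies now, and I fix the convention: what follows is electronic energy at B3LYP-D3/TZVP in the gas phase wherever nothing else is named, with each barrier counted from the reactant as the data set optimised it on its own. The energies are the RGD1 data set's own, at B3LYP-D3/TZVP; the set assigned each saddle point to its reaction with a trained classifier and reports no path followed from any of them at a DFT level; bond orders and charges are ours, at B3LYP-D3(BJ)/def2-SVP on the data set's geometries.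

Which member, then: the blind forecast that the amino member would have the lower barrier holds: the barrier in electronic energy at B3LYP-D3/TZVP in the gas phase (above the reactant as the data set optimised it on its own) for the hydrogen member, 47.8 kcal/mol, is higher than that for the amino member, 34.9 kcal/mol. I want the difference itself, and the calculation says that the barrier in electronic energy at B3LYP-D3/TZVP in the gas phase (above the reactant as the data set optimised it on its own) of the amino member lies 12.9 kcal/mol below that of the hydrogen member. On the size of that gap, the blind forecast of 3.0 kcal/mol for the gap by which the amino member would lie below the other, both barriers taken in electronic energy at B3LYP-D3/TZVP in the gas phase (above the reactant as the data set optimised it on its own), came out 9.9 kcal/mol too small.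

Next I set the two saddle points side by side. The only bond that forms is C1-C6, and I ask how long it is in each. In the optimised structures, C1-C6 at the transition state of the hydrogen member, 2.14 Å, is shorter than that bond at the transition state of the amino member, 2.19 Å. I also ask where each saddle point stands between its two sides, and this needs a word on bond orders: the bond orders are of Wiberg's kind, in the IAO basis, at B3LYP-D3(BJ)/def2-SVP on the data set's geometries. By that measure, the transition state is central in both members.

One question remains: what does the product side hold for each member? For the two ring products, the reaction energy in electronic energy at B3LYP-D3/TZVP in the gas phase (between the molecules of the two sides, each as the data set optimised it on its own) for the amino member, 0.5 kcal/mol, is lower than that for the hydrogen member, 14.5 kcal/mol.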